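`C[C:2](=[CH:3][CH-:4][N+:1](c1ccc([N+](=O)[O-])cc1)=[CH2:5])[CH3:10]>>C[C:2](/[CH:3]=[CH:4]\[N:1](c1ccc([N+](=O)[O-])cc1)[CH3:5])=[CH2:10]`

`C[C:2](=[CH:3][CH-:4][N+:1](C1CC1)=[CH2:5])[CH3:10]>>C[C:2](/[CH:3]=[CH:4]\[N:1](C1CC1)[CH3:5])=[CH2:10]`

As drawn, from left to right, either reaction is a [1,6] shift of hydrogen from a methyl group, cis to the dipole on the far carbon of the vinyl group, to the methylene end of a vinyl azomethine ylide, giving an N-methyl-1-aminodiene.

The two structures differ in a single group, the substituent on N1: the 4-nitrophenyl member carries a benzene ring with a nitro group para to N1, and the cyclopropyl member carries a three-membered carbon ring attached through one ring carbon. The rest of the two reactants is drawn alike. In each ylide, N1 bears the formal positive charge and a double bond to the methylene carbon C5. N1 is also bonded to C4, which bears the formal negative charge. C4 is joined to C3, and C3 is doubly bonded to C2, which carries two methyl groups. One of these methyl carbons is C10, the carbon that holds the migrating hydrogen H10. In both reactions the H10-C5 bond forms and the H10-C10 bond breaks. In the same step, C10-C2 rises to a double bond, C2-C3 drops to a single bond, C3-C4 rises to a double bond, and N1-C5 drops to a single bond. The changed group stands on N1, next to C5, the atom that receives H10, and N1 is in neither the bond that forms nor the bond that breaks. Each product is a diene running from C10 through C2 and C3 to C4, with N1 on C4. In each product N1 and C4 bear no formal charge, and C5 is a methyl group on N1.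

A gap is called only where it is larger than 1.0 kcal/mol; the numbers compared are electronic energies at B3LYP-D3(BJ)/def2-SVP; the geometries come from the gas phase for both media; the zero of both barriers is the reactant at its lowest located minimum.

In the gas phase one finds a barrier of 3.6 kcal/mol for the 4-nitrophenyl member and of 5.0 kcal/mol for the cyclopropyl member; the gap is 1.4 kcal/mol, and the lower barrier is the 4-nitrophenyl member's.

The barriers in a conductor-like polarizable continuum model of acetonitrile are 4.0 kcal/mol for the 4-nitrophenyl member and 5.8 kcal/mol for the cyclopropyl member: the 4-nitrophenyl member has the lower barrier, by 1.8 kcal/mol.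

From the gas phase to the conductor-like model of acetonitrile the 4-nitrophenyl member's barrier moves by +0.4 kcal/mol and the cyclopropyl member's by +0.8 kcal/mol; taken as the cyclopropyl member's barrier less the 4-nitrophenyl member's, the gap is +1.4 kcal/mol in the gas phase and +1.8 kcal/mol in the conductor-like model of acetonitrile, a move of 0.4 kcal/mol.

Over 41 counted pairs, made of 49 reactions of this class, the same change of medium moves a barrier by 0.4 kcal/mol in the median and a pair's gap by 0.3 kcal/mol, sizes without sign; eight of ten gaps move by 0.5 kcal/mol or less; counted over the 23 pairs whose gap is called in the gas phase: the same order in the conductor-like model of acetonitrile in 22, the other order in none, too close to call in 1; the count takes in this pair too.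

With a further pair of the class in view, the estimate of the gap in the conductor-like model of acetonitrile is the gap in the gas phase, to within 0.5 kcal/mol in eight cases of ten; against a gap's 0.3 kcal/mol, a barrier's own median move is 0.4 kcal/mol: more, but not twice as much; none of these numbers says how accurate the continuum model is.

Here the gap moves by 0.4 kcal/mol, which is within the allowance of 0.5 kcal/mol; the pair's order holds: the 4-nitrophenyl member has the lower barrier in the gas phase and in the conductor-like model of acetonitrile.

How often such an estimate holds was counted on some computed cases of the class; for further cases it may hold less often.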